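What can be read off the drawing before any number is known? The reactant `C=[CH:1][CH2:9]/[C:4](O)=[N:6]/N` has a vinyl group whose inner carbon, C1, is bonded to the methylene carbon C9. C9 is bonded to C4, which bears a hydroxyl group and is doubly bonded to N6. N6 in turn bears an amino group. In the product `C=[CH:1][N:6](N)[C:4](O)=[CH2:9]` the vinyl carbon C1 sits on N6. Set side by side, the two drawings say that C1-N6 forms and C9-C1 breaks. C9-C4 rises to a double bond, and C4-N6 drops to a single bond. The reacting atoms C1, C9, C4 and N6 form a ring of four atoms at the transition state.

What would one guess from that alone? The forecaster reasoned that a shift of carbon over a three-atom unit in so small a ring should be costly. It thought that the vinyl pi system and the lone pair on nitrogen could ease the cost somewhat. The forecaster judged that the product should lie above the reactant, which would add to the barrier. The forecaster assumed that the ring would keep both partial bonds stretched. It reasoned that the stretch would weigh heavier on the carbon-carbon bond, so the breaking bond should be the further along of the two.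

The energies are electronic energies at B3LYP-D3/TZVP in the gas phase, each side as the set optimised it: the energies and the saddle point come from the RGD1 data set, which assigned the saddle point to this reaction with a trained classifier and reports no path followed from it at a DFT level. Ours are the bond orders (Wiberg, IAO basis) and the IAO charges, at B3LYP-D3(BJ)/def2-SVP on the set's geometries.

How long are the two partial bonds? The optimised saddle point shows lengths of 1.61 Å for C1-N6 and 1.87 Å for C9-C1 at the transition state. For the new bond, the forecast of 1.78 Å for C1-N6 is 0.17 Å longer than the calculated value. The forecast of 2.05 Å for C9-C1 is 0.18 Å longer than the calculated value.

A length alone does not tell how far a bond has changed, and the bond orders have to be asked. The analysis finds a C1-N6 bond order of 0.71 and a C9-C1 bond order of 0.63. Comparing the two bonds: the forecast that C9-C1 would be further along than C1-N6 at the transition state does not hold: C1-N6 is further along than C9-C1 at the transition state; by the shares of their change, 64% for C1-N6 and 38% for C9-C1. Where does that place the saddle point between the two sides? On average the two forming and breaking bonds stand at 51% of their change in bond order, and this is a central transition state.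

How high is the climb? The calculation gives a 72.6 kcal/mol barrier above the reactant. On that height, the blind forecast of 80.0 kcal/mol for the barrier lies 7.4 kcal/mol over the calculated value. How do the two sides compare? The product side stands at a 13.7 kcal/mol reaction energy. What remains to know is the way back, and there the computed energies leave a reverse barrier above the product that comes to 58.9 kcal/mol.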